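`O=c1o[cH:8][cH:3][cH:4][cH:6]1.c1ccc([C:9]#[CH:1])nc1>>O=C1O[C@@H:8]2[CH:3]=[CH:4][C@H:6]1[C:9](c1ccccn1)=[CH:1]2`

`O=c1o[cH:8][cH:3][cH:4][cH:6]1.[CH:9]#[CH:1]>>O=C1O[C@H:8]2[CH:3]=[CH:4][C@@H:6]1[CH:9]=[CH:1]2`

The pair shown is made of two reactions of a single class: each time, from left to right as drawn, a Diels-Alder reaction of a 2-pyrone with an alkyne.

The single change between the two reactions is the group on C9: the 2-pyridyl member has a 2-pyridyl group there, the hydrogen member a hydrogen atom. On the left-hand side of each reaction stand two molecules. One is the pyrone, a six-membered lactone ring with its ring oxygen bonded to the carbonyl carbon. From the ring oxygen round to the carbonyl carbon, its remaining ring atoms run C8, C3, C4, C6. The other molecule is the alkyne, with C9 and C1 joined by a triple bond and a hydrogen on C1. On the right-hand side of each reaction stands one molecule, a bridged bicycle whose bridgeheads are C6 and C8. Three bridges of two atoms link them: C4 and C3, C9 and C1, and the lactone unit. The right-hand side has two bonds that the left-hand side has not: C6-C9 and C8-C1 form in both members. No pair of atoms bonded on the left is parted on the right; what is gone are multiple bonds. C6-C4 and C3-C8 each drop to a single bond, C9-C1 drops to a double bond, and C4-C3 rises to a double bond. The varied group stands directly on C9, an atom whose bonds change: on the left on an alkyne carbon, on the right on the ring carbon bonded to C6 and doubly bonded to C1.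

Both reaction energies are defined alike: the difference between the separate, relaxed molecules of the two sides, with the left-hand side subtracted; what is compared throughout is the electronic reaction energy in the gas phase; the structures of reactants and products were optimised once, at B3LYP-D3(BJ)/def2-SVP, and both levels use them; two reaction energies within 1.0 kcal/mol of each other are too close to call; otherwise the more negative one is named as the lower. For the reaction energy at B3LYP/def2-SVP the calculation returns -31.9 kcal/mol for the 2-pyridyl member and -31.5 kcal/mol for the hydrogen member; with a difference of 0.4 kcal/mol no lower member is named. At B3LYP-D3(BJ)/def2-SVP, -40.5 kcal/mol is computed as the reaction energy of the 2-pyridyl member, -37.4 kcal/mol as that of the hydrogen member, so that the 2-pyridyl member lies 3.1 kcal/mol lower. The hydrogen member's reaction energy less the 2-pyridyl member's equals the energy of an exchange on paper, in which the hydrogen member's reaction runs forwards and the 2-pyridyl member's backwards. The step from B3LYP/def2-SVP to B3LYP-D3(BJ)/def2-SVP changes the reaction energy of the 2-pyridyl member by -8.6 kcal/mol and that of the hydrogen member by -5.9 kcal/mol; with its sign, the difference is +0.4 kcal/mol before and +3.1 kcal/mol after the change, 2.7 kcal/mol apart. For 533 counted pairs from 315 reactions of the class, by size, reaction energies shift by 8.9 kcal/mol in the median and differences change by 1.1 kcal/mol; eight in ten differences change by no more than 2.3 kcal/mol; of 419 pairs with a lower member at B3LYP/def2-SVP, that member is still the lower at B3LYP-D3(BJ)/def2-SVP in 364, the other one in 4, and the call is too close in 51; this pair is one of the pairs counted for the class. Given a further pair from this class, take the difference as it stands at B3LYP/def2-SVP and use that value at B3LYP-D3(BJ)/def2-SVP: eight pairs out of ten stay within 2.3 kcal/mol; of the 419 ranked pairs the ranking survives in 364; one reaction energy alone shifts by 8.9 kcal/mol in the median, at least double the 1.1 kcal/mol of a difference; what is measured is the change of level, not the error of either level. This pair: a change of 2.7 kcal/mol in the difference, outside the 2.3 kcal/mol that covers eight pairs in ten; no ranking can be given at B3LYP/def2-SVP; at B3LYP-D3(BJ)/def2-SVP the 2-pyridyl member is the lower.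

How often such an estimate holds was counted on some computed cases of the class; for further cases it may hold less often.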